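The step `C[C:7](=[C:9]=O)[CH:4](C)C>>C[CH:7]1[C:9](=O)[C:4]1(C)C` asks for C7-H4 and C4-C9 to be made and for C4-H4 to be broken. A carbon-carbon bond forms, a carbon-hydrogen bond forms, a carbon-hydrogen bond breaks and a carbon-carbon double bond becomes a single bond: this pattern the step shares with the other members of its class, steps that start from one molecule, all from a public data set, all recomputed alike. For the class it counts which bonds change and which of them share an atom, nothing else in the molecule; no member has more than 9 non-hydrogen atoms. The reactant is a ketene: C9 stands in two double bonds, one to C7 and one to oxygen, and carries nothing else. C7 bears a methyl group and C4. C4 is the branching carbon of an isopropyl group: beside C7 it bears two methyl groups and H4, its one hydrogen. H4 changes partner in this step: C4-H4 breaks and C7-H4 forms. C4 takes C9 as a new neighbour through C4-C9, and C7-C9 drops to a single bond. C4 and C7 are already bonded in the reactant, so the new bond closes a ring. At the saddle point C4, H4, C7 and C9 make up a ring of four atoms. The product is a cyclopropanone, whose new three-membered ring holds C4, C7 and C9: C9 is the carbonyl carbon, C7 now bears the former H4 beside its methyl group, and C4 bears its two methyl groups and no hydrogen. Counted from the minimum at the reactant end of the path: electronic energies, gas phase, geometries from B3LYP-D3(BJ)/def2-SVP throughout. 70.2 kcal/mol at M06-2X/def2-TZVP, 68.2 kcal/mol at ωB97M-V/def2-TZVP: this step's barrier moves by -2.0 kcal/mol between the two. Eight of ten of the 53 steps of its class computed alike show a move between -2.0 kcal/mol and +0.8 kcal/mol, with a median of -0.5 kcal/mol: this step lies at the lower edge of that span. The class's median move is small, -0.5 kcal/mol, so it is the allowance that counts; for a next step of this class computed alike, add the class's median to its barrier at M06-2X/def2-TZVP and allow 1.5 kcal/mol either way for the barrier at ωB97M-V/def2-TZVP: in the class itself that held for eight of ten or more of the steps. If nothing is added, this step's barrier at M06-2X/def2-TZVP is 2.0 kcal/mol off the one at ωB97M-V/def2-TZVP; adding the median gives 69.7 kcal/mol and leaves 1.5 kcal/mol: within the allowance. The 53 steps counted include this step.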